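Two bonds have to be made in `C=C/[CH:5]=[N+:1](/C)[O-:9].FC(F)(F)[C:4]#[N:7]>>C=C[C@@H:5]1[N:1](C)[O:9][C:4](C(F)(F)F)=[N:7]1`, C5-N7 and O9-C4, and the two that have to give up bond order are C5-N1 and N7-C4. The step drawn here, read from left to right, is a 1,3-dipolar cycloaddition of a nitrone to a nitrile.

What do you have on the left of the arrow? One molecule is the nitrone. Its carbon, C5, carries one hydrogen and a vinyl group, and it is double-bonded to N1. N1 carries a methyl group and a formal positive charge, and a single bond joins it to O9, which carries the formal negative charge. The reacting chain of this molecule runs C5, N1, O9, and its two ends are C5 and O9.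

And the other molecule? It is the nitrile, with C4 triple-bonded to N7. C4 also carries a trifluoromethyl group, and N7 is terminal, bonded to C4 alone.

Which end meets which? As drawn, C5-N7 forms and O9-C4 forms, so the carbon end of the nitrone goes to the nitrogen of the nitrile, and the oxygen end goes to the nitrile carbon. What becomes of the multiple bonds? C5-N1 drops to a single bond, and N7-C4 drops to a double bond. N1-O9 is drawn single on both sides of the arrow.

What is new in the product? It has a five-membered ring of C5, N1, O9, C4 and N7, and it carries no formal charges. C5 is now a stereocentre bearing hydrogen, the vinyl group, N1 and N7, with the vinyl double bond still in place. C4 bears the trifluoromethyl group, O9 and its double bond to N7.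

On geometries from B3LYP-D3(BJ)/def2-SVP throughout: electronic energies in the gas phase, with barriers from the separated molecules. From B3LYP/def2-SVP to B3LYP-D3(BJ)/def2-SVP this step's barrier goes from 11.5 kcal/mol to 5.5 kcal/mol: by -6.0 kcal/mol. The class's own record, 49 steps computed alike: a median move of -6.4 kcal/mol, eight of ten from -7.1 kcal/mol to -5.6 kcal/mol: this step lies inside that span. A next step of this class computed alike: its barrier at B3LYP/def2-SVP plus the class's median, give or take 0.8 kcal/mol, is what to expect at B3LYP-D3(BJ)/def2-SVP: it held in eight of ten or more of these steps. On this step itself 11.5 kcal/mol with the median added gives 5.1 kcal/mol, 0.4 kcal/mol from the 5.5 kcal/mol at B3LYP-D3(BJ)/def2-SVP: within that allowance; taken as it is, the barrier at B3LYP/def2-SVP misses that at B3LYP-D3(BJ)/def2-SVP by 6.0 kcal/mol; this step is itself among the 49 steps counted.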